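How does this diazo compound join this nitrile, and how high is the barrier?

Start with the groups at the reacting atoms, as they are drawn in `CN(C)C(=O)[CH:3]=[N+:7]=[N-:4].COC[C:1]#[N:6]>>COC[C:1]1=[N:6][N:4]=[N:7][C@@H:3]1C(=O)N(C)C`. As drawn, from left to right, this step is a 1,3-dipolar cycloaddition of a diazo compound to a nitrile.

The diazo compound, `CN(C)C(=O)[CH:3]=[N+:7]=[N-:4]`, holds a chain of three atoms: C3, N7 and N4. C3 bears one hydrogen and the carbonyl carbon of a dimethylamide group. N7, in the middle of the chain, carries a formal positive charge, and N4, at its end, carries a formal negative charge. C3-N7 and N7-N4 are both drawn as double bonds.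

The nitrile, `COC[C:1]#[N:6]`, has a triple bond between C1 and N6. C1 bears a methoxymethyl group: a methylene carbon stands next to C1, and the oxygen beyond it carries a methyl group. N6 is the end of the molecule and bears no substituent.

Now read across the arrow. C3-C1 forms between the two carbon ends, and N4-N6 forms between the two nitrogen ends. C3-N7 drops to a single bond. C1-N6 drops from a triple to a double bond. N7-N4 is drawn as a double bond on each side of the arrow.

The product, `COC[C:1]1=[N:6][N:4]=[N:7][C@@H:3]1C(=O)N(C)C`, contains a new five-membered ring of C1, N6, N4, N7 and C3, and it carries no formal charges. C3 is now a stereocentre bearing its hydrogen and the dimethylamide group, C1 bears the methoxymethyl group, and the three ring nitrogens bear no substituent.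

Barriers from the separated molecules, in electronic energy, in the gas phase, on geometries optimised at B3LYP-D3(BJ)/def2-SVP. Between B3LYP-D3(BJ)/def2-SVP and B3LYP-D3(BJ)/def2-TZVP this step's barrier moves by +3.9 kcal/mol: from 18.5 kcal/mol to 22.4 kcal/mol. Its class, 51 steps computed alike, has a median of +3.3 kcal/mol for that change, with eight of ten from +2.4 kcal/mol to +7.0 kcal/mol: this step lies inside that span. The barrier at B3LYP-D3(BJ)/def2-SVP with the class's median added came within 3.7 kcal/mol of the barrier at B3LYP-D3(BJ)/def2-TZVP in eight of ten or more of these steps: allow for as much on a next step of the class. For this step too the sum came within the allowance: 21.8 kcal/mol, 0.6 kcal/mol from its barrier at B3LYP-D3(BJ)/def2-TZVP; without the median added the miss is 3.9 kcal/mol; this step is one of the 51 steps counted.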